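`CC(=O)N(C)c1ccc[c:9]([N:4]=[N+:2]=[N-:6])[n:8]1`

C9 carries the azide group, and N8, the ring nitrogen, is bonded directly to C9. The chain runs from C9 to N4, then to N2 in the middle, then to N6 at the end. As drawn, N2 has the formal plus charge and N6 the formal minus charge. The other carbon beside N8 carries an amide nitrogen with a methyl group and an acetyl group. I write the step out: `CC(=O)N(C)c1ccc[c:9]([N:4]=[N+:2]=[N-:6])[n:8]1>>CC(=O)N(C)c1ccc[c:9]2[n:4][n:2][n:6][n:8]12`. So N6 has to reach N8, and the bond that must form is N8-N6. The drawn product has a five-membered ring fused to the six-membered ring.

As drawn, from left to right, this step is an azide-tetrazole ring closure.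

The saddle point and the minima on both sides were optimised at B3LYP-D3(BJ)/def2-SVP, in gas phase. Every other level is a single point on those geometries. That leaves me three questions. How high is the barrier at the geometry's own level? What does each other level give? And how far does each one stand from the geometry's own value?

One thing to fix now: energies are given in electronic energy at B3LYP-D3(BJ)/def2-SVP in the gas phase, unless something else is named, and a barrier is counted from the reactant at its lowest located minimum. I start at home, with a barrier in electronic energy above the reactant at its lowest located minimum at B3LYP-D3(BJ)/def2-SVP in the gas phase that comes to 22.8 kcal/mol.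

I go through the other levels one functional after another, one basis set after another. I note a barrier in electronic energy above the reactant at its lowest located minimum at B3LYP/6-31G(d)//B3LYP-D3(BJ)/def2-SVP in the gas phase that comes to 20.6 kcal/mol. Next I write down a barrier in electronic energy above the reactant at its lowest located minimum at B3LYP-D3(BJ)/def2-TZVP//B3LYP-D3(BJ)/def2-SVP in the gas phase that comes to 22.2 kcal/mol. Now a different functional. Here I find a barrier in electronic energy above the reactant at its lowest located minimum at M06-2X/6-311+G(d,p)//B3LYP-D3(BJ)/def2-SVP in the gas phase that comes to 23.3 kcal/mol. One more functional remains, with two basis sets. I take a barrier in electronic energy above the reactant at its lowest located minimum at ωB97X-D/def2-SVP//B3LYP-D3(BJ)/def2-SVP in the gas phase that comes to 23.9 kcal/mol. Then I take a barrier in electronic energy above the reactant at its lowest located minimum at ωB97X-D/def2-TZVP//B3LYP-D3(BJ)/def2-SVP in the gas phase that comes to 23.3 kcal/mol.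

Now the two sides of the step, in the same order. I begin with a reaction energy in electronic energy between the separate, relaxed molecules of the two sides at B3LYP-D3(BJ)/def2-SVP in the gas phase that comes to 5.8 kcal/mol. Beside it I put a reaction energy in electronic energy between the separate, relaxed molecules of the two sides at B3LYP/6-31G(d)//B3LYP-D3(BJ)/def2-SVP in the gas phase that comes to 3.8 kcal/mol. Then comes a reaction energy in electronic energy between the separate, relaxed molecules of the two sides at B3LYP-D3(BJ)/def2-TZVP//B3LYP-D3(BJ)/def2-SVP in the gas phase that comes to 5.2 kcal/mol. The different functional brings a reaction energy in electronic energy between the separate, relaxed molecules of the two sides at M06-2X/6-311+G(d,p)//B3LYP-D3(BJ)/def2-SVP in the gas phase that comes to 1.7 kcal/mol. I add a reaction energy in electronic energy between the separate, relaxed molecules of the two sides at ωB97X-D/def2-SVP//B3LYP-D3(BJ)/def2-SVP in the gas phase that comes to 1.2 kcal/mol. My column ends with a reaction energy in electronic energy between the separate, relaxed molecules of the two sides at ωB97X-D/def2-TZVP//B3LYP-D3(BJ)/def2-SVP in the gas phase that comes to 0.6 kcal/mol.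

That settles the second question. I return to the barrier and take the third, level by level, in the order I used before. Going from B3LYP-D3(BJ)/def2-SVP to B3LYP/6-31G(d)//B3LYP-D3(BJ)/def2-SVP, in electronic energy in the gas phase, lowers the barrier, counted from the reactant at its lowest located minimum, by 2.2 kcal/mol. I move on to the next basis set. Going from B3LYP-D3(BJ)/def2-SVP to B3LYP-D3(BJ)/def2-TZVP//B3LYP-D3(BJ)/def2-SVP, in electronic energy in the gas phase, moves the barrier, counted from the reactant at its lowest located minimum, by 0.7 kcal/mol, which counts as about the same. The next functional is my next entry. Going from B3LYP-D3(BJ)/def2-SVP to M06-2X/6-311+G(d,p)//B3LYP-D3(BJ)/def2-SVP, in electronic energy in the gas phase, moves the barrier, counted from the reactant at its lowest located minimum, by 0.5 kcal/mol, which counts as about the same. Two entries remain. Going from B3LYP-D3(BJ)/def2-SVP to ωB97X-D/def2-SVP//B3LYP-D3(BJ)/def2-SVP, in electronic energy in the gas phase, raises the barrier, counted from the reactant at its lowest located minimum, by 1.1 kcal/mol. Going from B3LYP-D3(BJ)/def2-SVP to ωB97X-D/def2-TZVP//B3LYP-D3(BJ)/def2-SVP, in electronic energy in the gas phase, moves the barrier, counted from the reactant at its lowest located minimum, by 0.4 kcal/mol, which counts as about the same.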